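Picture what the forecaster thought on first seeing the two drawn molecules: it reasoned that the three-atom unit of one would add across the ring double bond of the other through one transition state. You have the same drawings before you, so let us name things. In what follows, partner A is `[CH:4]#[N+:6][O-:5]`, which bears C4, O5 and N6, and partner B is `CO[C:8]1=[CH:2]CCC1=O`, which bears C2 and C8. The whole change reads `[CH:4]#[N+:6][O-:5].CO[C:8]1=[CH:2]CCC1=O>>CO[C@:8]12C(=O)CC[C@H:2]1[O:5][N:6]=[CH:4]2`. Two bonds form, C4-C8 and O5-C2, and the product `CO[C@@:8]12[CH:4]=[N:6][O:5][C@@H:2]1CCC2=O` carries a new five-membered ring fused onto the five-membered ring of the ketone. C8 bears the methoxy group and sits next to the carbonyl carbon. C2 bears one hydrogen.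

What did the forecaster make of the two ends? The forecaster reasoned that the substituents on C8 would make the two forming bonds unequal. It thought, mistakenly, that the methoxy group should pair C8 naturally with the carbon end of the three-atom unit; that donor by itself favours pairing C8 with the oxygen end. The forecaster argued that a forming carbon-oxygen bond should be the more extended of the two partial bonds at the saddle point, and that the carbon-carbon contact should be somewhat tighter yet still stretched.

And the barrier? The forecaster reasoned that the intrinsic cost of the addition would be small, but it expected a heavy entropic price for bringing two free molecules together. It thought that the substituted carbon would add something on top. On the look of the saddle point, the forecaster judged that the partial state of the new bonds should be weighed against the bending of the three-atom unit, and it concluded that the transition state would be central.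

Now to the calculation, geometry first. The reacting atoms form a ring of five atoms at the saddle point, which has a single imaginary frequency of 435i cm-1. How close has the carbon end come? The optimised structure shows a C4-C8 distance of 2.24 Å at the transition state. On this carbon-carbon contact, the forecast of 2.20 Å for C4-C8 is 0.04 Å shorter than the calculated value and counts as a hit. Turn to the oxygen end, where you find an O5-C2 distance of 2.17 Å. The forecast of 2.40 Å for O5-C2 is 0.23 Å longer than the calculated value. The guess that the carbon-oxygen bond would be the more extended partial bond does not hold: it is the shorter. For scale, the finished ring has a C4-C8 distance of 1.51 Å at the product end of the path and an O5-C2 distance of 1.45 Å.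

How high is the climb? One convention before any energy: energies are given in free energy (low modes after Grimme, 1 M) at ωB97X-D/def2-TZVP//B3LYP-D3(BJ)/def2-SVP in the gas phase, unless something else is named, and a barrier is counted from the separated molecules. The answer depends on the functional you ask, so look at the spread: the barrier in free energy (low modes after Grimme, 1 M) above the separated molecules in the gas phase, always with the saddle point and the minima on both sides as optimised at B3LYP-D3(BJ)/def2-SVP, comes to 23.8 kcal/mol at B3LYP-D3(BJ)/def2-SVP, 27.5 kcal/mol at M06-2X/6-31G(d), 27.0 kcal/mol at PBE0-D3(BJ)/def2-TZVP, 29.4 kcal/mol at ωB97X-D/6-311+G(d,p) and 31.8 kcal/mol at ωB97X-D/def2-TZVP. For the climb, the blind forecast of 25.0 kcal/mol for the barrier in free energy (low modes after Grimme, 1 M) above the separated molecules at ωB97X-D/def2-TZVP//B3LYP-D3(BJ)/def2-SVP in the gas phase lies 6.8 kcal/mol under the calculated value. On the other side of it the computed product lies at a reaction energy of -20.0 kcal/mol in free energy (low modes after Grimme, 1 M) between the separate, relaxed molecules of the two sides at ωB97X-D/def2-TZVP//B3LYP-D3(BJ)/def2-SVP in the gas phase.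

Where along the way does the saddle point stand? A word on bookkeeping: the charges are IAO charges and the bond orders are of Wiberg's kind, in the IAO basis, at B3LYP-D3(BJ)/def2-SVP. Take the two new bonds one at a time: C4-C8 stands at 30% of its change in bond order at the transition state, and O5-C2 stands at 31% of its change in bond order. Their bond orders can be set side by side, and the bond order of C4-C8 at the transition state, 0.29, and that of O5-C2, 0.29, are about the same. The calculation also assigns a synchronicity of 0.97 at the transition state, and along the path the bonds change in one stage. Is much charge passed between the two molecules? In the computed structure partner A has taken up 0.08 e of charge at the transition state. As for the position of the saddle point, the blind forecast that the transition state would be central does not hold: this is an early transition state.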